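Start with the drawing: `[CH:8]#[N+:4][NH-:9].Clc1ccc(C[C:1]#[CH:6])cc1>>Clc1ccc(C[c:1]2[cH:8][n:4][nH:9][cH:6]2)cc1`. In the left-hand molecule C8 carries one hydrogen and is triply bonded to N4, which bears the formal positive charge. N9, next to N4, bears one hydrogen and the formal negative charge. In the other molecule C6 is the terminal carbon with one hydrogen, and C1 carries a methylene group linked to a chlorophenyl ring. Which bonds are new? C8-C1 forms, N9-C6 forms, and the product has a ring of five atoms. The step drawn here, read from left to right, is a 1,3-dipolar cycloaddition of a nitrile imine to an alkyne.

How high is the barrier of this step? Which kind of energy do you quote, and where do you start counting? You need a convention before any number: energies are given in electronic energy at ωB97M-V/def2-TZVP//B3LYP-D3(BJ)/def2-SVP in the gas phase and a barrier is counted from the separated molecules, unless something else is named. The calculation gives a barrier of 8.7 kcal/mol above the separated molecules, in electronic energy at ωB97M-V/def2-TZVP//B3LYP-D3(BJ)/def2-SVP in the gas phase.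

Now go through the kinds of energy. Take zero-point energy into account and you have a barrier of 9.9 kcal/mol above the separated molecules, in electronic energy with zero-point energy at ωB97M-V/def2-TZVP//B3LYP-D3(BJ)/def2-SVP in the gas phase. And enthalpy? There you find a barrier of 9.3 kcal/mol above the separated molecules, in enthalpy at ωB97M-V/def2-TZVP//B3LYP-D3(BJ)/def2-SVP in the gas phase. The free energy of activation is the free energy of the transition state minus that of the starting point. The harmonic treatment comes to a barrier of 21.3 kcal/mol above the separated molecules, in free energy (harmonic, 1 atm) at ωB97M-V/def2-TZVP//B3LYP-D3(BJ)/def2-SVP in the gas phase. Treat the low modes after Grimme and next comes a barrier of 22.0 kcal/mol above the separated molecules, in free energy (low modes after Grimme, 1 atm) at ωB97M-V/def2-TZVP//B3LYP-D3(BJ)/def2-SVP in the gas phase. What does the standard state do? With those low modes you have a barrier of 20.1 kcal/mol above the separated molecules, in free energy (low modes after Grimme, 1 M) at ωB97M-V/def2-TZVP//B3LYP-D3(BJ)/def2-SVP in the gas phase, and the harmonic treatment stands at a barrier of 19.4 kcal/mol above the separated molecules, in free energy (harmonic, 1 M) at ωB97M-V/def2-TZVP//B3LYP-D3(BJ)/def2-SVP in the gas phase.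

Where does the count begin? The saddle point stands at a barrier of 13.5 kcal/mol above the complex of the two partners, in electronic energy at ωB97M-V/def2-TZVP//B3LYP-D3(BJ)/def2-SVP in the gas phase. The free-energy counterpart is a barrier of 15.6 kcal/mol above the complex of the two partners, in free energy (low modes after Grimme, 1 M) at ωB97M-V/def2-TZVP//B3LYP-D3(BJ)/def2-SVP in the gas phase. How far apart do the two zeros lie? Counted from the complex of the two partners the barrier in electronic energy at B3LYP-D3(BJ)/def2-SVP in the gas phase is 6.0 kcal/mol higher than counted from the separated molecules. The depth of the complex is no sharp number here: in a double-zeta basis close partners borrow each other's basis functions, and that lowers both the complex and the transition state by a few kcal/mol against the separated molecules.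

Where does the step lead? The step has a reaction energy of -105.3 kcal/mol between the minima at the two ends of the path, in electronic energy at ωB97M-V/def2-TZVP//B3LYP-D3(BJ)/def2-SVP in the gas phase. It shows a reaction energy of -103.1 kcal/mol between the minima at the two ends of the path, in electronic energy at B3LYP-D3(BJ)/def2-SVP in the gas phase.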